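`[CH:8]#[N+:4][NH-:3].COC(=O)c1ccc([C:2]#[CH:9])cc1>>COC(=O)c1ccc(-[c:2]2[cH:8][n:4][nH:3][cH:9]2)cc1`

`[CH:8]#[N+:4][NH-:3].c1coc([C:2]#[CH:9])n1>>c1coc(-[c:2]2[cH:8][n:4][nH:3][cH:9]2)n1`

As drawn, from left to right, either reaction is a 1,3-dipolar cycloaddition of a nitrile imine to an alkyne.

Same in both: the nitrile imine, with a hydrogen on each end. C8 is triple-bonded to the central N4, which carries the positive formal charge, and N4 is joined to N3, which carries the negative one. Also the same: a terminal alkyne, C2 triple-bonded to C9, with a hydrogen on C9 and the substituent on C2. Two bonds form in each reaction, C8-C2 and N3-C9, and nothing is drawn as breaking. C8-N4 and C2-C9, both triple in the drawing, stay on as bonds of the new ring. C2, C8, N4, N3 and C9 make up that five-membered ring, and N3 keeps its hydrogen.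

The one change is the group on C2, so it sits directly on an atom that gains a bond. In the 4-(methoxycarbonyl)phenyl member, that group is a benzene ring attached through one ring carbon, with a methyl ester on the ring carbon opposite. In the oxazol-2-yl member, it is a five-membered oxazole ring attached through the carbon between its oxygen and its nitrogen. Each product is a pyrazole, where C2 is the ring carbon between C8 and C9 and carries the group.

The zero of both barriers is the separated molecules; the level and the medium stay the same throughout: B3LYP-D3(BJ)/def2-SVP, in the gas phase; both kinds of energy rest on the geometries computed at B3LYP-D3(BJ)/def2-SVP, and the harmonic frequencies are computed there too; no lower barrier is named where the two lie within 1.0 kcal/mol; for the free energies every molecule counts as an ideal gas at 1 atm and 298.15 K; two freely moving molecules have become one body at the saddle point, which trades translation and rotation for vibration, and the free energy counts this trade where the electronic energy does not.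

For the 4-(methoxycarbonyl)phenyl member the barrier in electronic energy is 6.7 kcal/mol, for the oxazol-2-yl member it is 2.4 kcal/mol; the oxazol-2-yl member's is the lower by 4.3 kcal/mol.

In free energy the barrier is 18.5 kcal/mol for the 4-(methoxycarbonyl)phenyl member and 14.6 kcal/mol for the oxazol-2-yl member; the oxazol-2-yl member's is the lower by 3.9 kcal/mol.

Between electronic energy and free energy the two barriers move by +11.8 kcal/mol (the 4-(methoxycarbonyl)phenyl member) and +12.2 kcal/mol (the oxazol-2-yl member); taken as the oxazol-2-yl member's barrier less the 4-(methoxycarbonyl)phenyl member's, the gap is -4.3 kcal/mol in electronic energy and -3.9 kcal/mol in free energy, a move of 0.4 kcal/mol.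

Across 59 counted pairs of 82 reactions in this class, a barrier's move has a median size of 12.1 kcal/mol, a gap's move one of 0.5 kcal/mol, and eight of ten gaps move by no more than 0.8 kcal/mol; where the gap is called in electronic energy, in 28 pairs, the order holds in free energy in 20, turns in none and is too close to call in 8; this pair is among those counted.

For a further pair of this class, the gap in free energy is usually found within 0.8 kcal/mol of the gap in electronic energy; against a gap's 0.5 kcal/mol, a barrier's own median move is 12.1 kcal/mol: twice as much or more; these numbers are on the change of the kind of energy alone, not on how true the harmonic treatment is.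

This pair's own move of the gap, 0.4 kcal/mol, lies within the 0.8 kcal/mol that covers eight cases of ten; the oxazol-2-yl member has the lower barrier in electronic energy and in free energy alike: the order holds.

How often such an estimate holds was counted on some computed cases of the class; for further cases it may hold less often.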